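The forecaster could see no number of the calculation. It could see the drawn structures, the bonds that change, the level, the medium and what was asked. The step as drawn is `O=C1CC[N+:1](=[CH2:9])[N-:3]1.Fc1ccccc1C[C:5]#[CH:2]>>O=C1CC[N:1]2[CH2:9][CH:2]=[C:5](Cc3ccccc3F)[N:3]12`.

As drawn, from left to right, this step is a 1,3-dipolar cycloaddition of an azomethine imine to an alkyne.

Partner A is `[CH2:9]=[N+:1]1CCC(=O)[N-:3]1`, which bears N1, N3 and C9, and partner B is `[CH:2]#[C:5]Cc1ccccc1F`, which bears C2 and C5.

What do the drawings show? Partner A is built on a five-membered ring that holds a carbonyl group. In that ring N1 bears a positive formal charge and a double bond to C9, and N3 bears a negative formal charge. The carbonyl carbon is bonded to N3. In partner B, C2 is the terminal carbon of the triple bond and C5 bears the benzyl group with the fluorine on its ring. C9-C2 and N3-C5 are the two bonds that form. C9-N1 drops to a single bond. In the drawn product C2 and C5 are joined by a double bond.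

How should the two new bonds stand at the transition state? The forecaster reasoned that the carbonyl group would draw charge from N3. It reasoned that C9 would be the electron-poor end of the dipole. It thought that C2 would be the more exposed end of the alkyne. C9-C2 should be the more advanced contact. N3-C5 should trail it, since the nitrogen would be a tempered donor and the benzyl group would make C5 less accessible. The forecaster expected C9-C2 to be the shorter of the two distances and N3-C5 the longer.

How high should the barrier be? The forecaster reasoned that the ring and the carbonyl group would stabilise the dipole. It also expected the distortion of the linear triple bond to cost energy. The barrier would be counted from the weakly bound complex of the two partners, and those two factors would fix its height.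

Where on the path should the transition state stand? The forecaster expected a strongly exothermic step with two new sigma bonds. It pictured both new bonds as partly developed at that point. It expected a central transition state.

Now the distances. The optimised saddle point has C9-C2 measuring 2.13 Å at the transition state. The forecast of 2.22 Å for C9-C2 turned out 0.09 Å too long, which counts as a hit. Across the other end of the dipole the same structure has N3-C5 measuring 2.44 Å. The forecast of 2.48 Å for N3-C5 turned out 0.04 Å too long, which counts as a hit. For comparison, the finished ring has C9-C2 measuring 1.51 Å at the product end of the path and N3-C5 measuring 1.40 Å.

Now the climb. The setting, unless another is named: electronic energy, ωB97M-V/def2-TZVP//B3LYP-D3(BJ)/def2-SVP, the gas phase, with a barrier measured from the complex of the two partners. The calculation arrives at a barrier of 15.5 kcal/mol in electronic energy above the complex of the two partners at ωB97M-V/def2-TZVP//B3LYP-D3(BJ)/def2-SVP in the gas phase. The blind forecast of 17.0 kcal/mol for the barrier in electronic energy above the complex of the two partners at ωB97M-V/def2-TZVP//B3LYP-D3(BJ)/def2-SVP in the gas phase turned out 1.5 kcal/mol too high, which counts as a hit. Over the whole step there stands a reaction energy that comes to -53.3 kcal/mol in electronic energy between the minima at the two ends of the path at ωB97M-V/def2-TZVP//B3LYP-D3(BJ)/def2-SVP in the gas phase.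

Which pair of frontier orbitals stands closer in energy? The computed levels are the HOMO of partner A at -6.2 eV at B3LYP-D3(BJ)/def2-SVP and the LUMO of partner A at -1.7 eV at B3LYP-D3(BJ)/def2-SVP. For the second molecule they are the HOMO of partner B at -6.9 eV at B3LYP-D3(BJ)/def2-SVP and the LUMO of partner B at -0.7 eV at B3LYP-D3(BJ)/def2-SVP. The gap from the HOMO of partner A to the LUMO of partner B at B3LYP-D3(BJ)/def2-SVP, 5.6 eV, is larger than the gap from the HOMO of partner B to the LUMO of partner A at B3LYP-D3(BJ)/def2-SVP, 5.2 eV.

How far has the step come at the saddle point? The charges are IAO charges and the bond orders are of Wiberg's kind, in the IAO basis, at B3LYP-D3(BJ)/def2-SVP. The two forming bonds show a bond order of 0.37 for C9-C2 at the transition state and a bond order of 0.20 for N3-C5. In the bonds that the partners bring along, the same structure has a bond order of 1.40 for C9-N1 and a bond order of 2.50 for C2-C5. Along the path the bonds change in one stage. C9-C2 is further along than N3-C5 at the transition state. C9-C2 has made 36% of its change in bond order at the transition state, and N3-C5 has made 18% of its change in bond order. On average the two forming bonds stand at 27% of their change in bond order, and the calculation adds a synchronicity of 0.68 at the transition state. The blind forecast that the transition state would be central does not hold: the transition state is early.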